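Question: how does `C#CCNC=O` close to `O=C1C=CNC1` in a single step, where does the transition state lie, and how high is the barrier?

Start with the labelled structures, `C(N[CH:3]=[O:4])[C:6]#[CH:2]>>C1N[CH:3]=[CH:2][C:6]1=[O:4]`. The reactant is an open chain. At one end stands a formyl group, made of the carbon C3 and the oxygen O4, and C3 is bonded to a nitrogen. That nitrogen carries a methylene group, and the methylene group is attached to C6, the inner carbon of an alkyne. C2 is the outer alkyne carbon and bears a hydrogen. In the product a ring of five atoms holds the methylene carbon, the nitrogen, C3, C2 and C6, and the oxygen sits on C6 as a ketone.

Three bonds are redrawn. C3-C2 forms and closes the ring. O4-C6 forms. O4-C3 breaks. The triple bond C6-C2 drops to a single bond. The four reacting atoms C3, O4, C6 and C2 make up a ring of four atoms in the transition state.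

What would one expect from the structures alone? The forecaster reasoned that the formyl oxygen is the attacking partner and that an alkyne without activation is a poor target. It therefore expected the oxygen to lean onto C6 as the opening motion. The forecaster thought that this contact would bring C3 next to C2, so that carbon-carbon bonding should come afterwards. From this the forecaster concluded that the path would run in two stages through one transition state. The barrier should be high, the forecaster argued, because the amide would give up its stabilisation and charge separation would develop in the absence of any medium. The forecaster pictured the transition state as central.

Now follow the path. Two conventions come in here: the bond orders are of Wiberg's kind, in the IAO basis and the charges are IAO charges. Further, energies are given in electronic energy at B3LYP-D3(BJ)/def2-SVP in the gas phase, unless something else is named, and a barrier is counted from the minimum at the reactant end of the path.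

The thing to look at near the reactant end is the contact between the oxygen and the inner alkyne carbon, set beside the gap between the two carbons that must close the ring. The calculation gives that at 25% of the stretch of the path in which the bonds change the electronic energy at B3LYP-D3(BJ)/def2-SVP in the gas phase is 95.5 kcal/mol above the minimum at the reactant end of the path, with C3-C2 at 2.45 Å (bond order 0.12), O4-C6 at 1.60 Å (0.61), O4-C3 at 1.31 Å (1.16).

Next, look at the same three bonds near the top of the profile, where the old carbon-oxygen bond is the one to watch. The calculation gives that at 76% of that stretch the energy is 117.3 kcal/mol, with C3-C2 at 1.68 Å (bond order 0.78), O4-C6 at 1.33 Å (1.15), O4-C3 at 1.80 Å (0.45).

Where does the transition state lie? By the calculation, the transition state lies at 71% of the stretch of the path in which the bonds change. On its position: the blind forecast that the transition state would be central holds: judged by how far the bond changes have come, the transition state is central.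

Do the bonds change one by one? On the sequence: the forecast that O4-C6 would change before C3-C2 along the path has the numbers leaning in its favour: they put O4-C6 ahead, though not by enough on every measure for a firm call. On the shape of the path: the forecast that the path would run in two stages holds: the path runs in two stages through a single transition state, with no minimum between them.

How high is the climb? The calculation gives a 119.0 kcal/mol barrier in electronic energy above the minimum at the reactant end of the path at B3LYP-D3(BJ)/def2-SVP in the gas phase. On the same geometries the second method gives a 111.3 kcal/mol barrier in electronic energy above the minimum at the reactant end of the path at ωB97M-V/def2-TZVP//B3LYP-D3(BJ)/def2-SVP in the gas phase. On the height: the blind forecast of 50.0 kcal/mol for the barrier in electronic energy above the minimum at the reactant end of the path at B3LYP-D3(BJ)/def2-SVP in the gas phase came out 69.0 kcal/mol too low.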